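To the forecaster, this pair looked like a transfer of both hydrogens of dihydrogen onto the two ends of a conjugated chain. It reasoned that six electrons would move around a ring in one pericyclic event.

I read the same drawing and fix the atoms. Partner A is `[H][H]`, which bears Ha and Hb, and partner B is `[H]/[N:6]=[C:5](N)/[C:1](C)=[CH:3]/C`, which bears C1, C3, C5 and N6. I walk along partner B. N6 is doubly bonded to C5. C5 carries an amino group and is singly bonded to C1. C1 carries a methyl group and is doubly bonded to C3, and C3 carries the other methyl group. Two bonds form: C3-Hb and N6-Ha. One breaks: Ha-Hb. In the drawn product, C5-N6 has dropped to a single bond, C5-C1 has risen to a double bond, and C3-C1 has dropped to a single bond. C3 and its methyl group now make an ethyl group on C1. At the transition state the reacting atoms form a ring of six atoms: N6, C5, C1, C3, Hb and Ha. That is my map.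

Now the forecaster's costs. The forecaster argued that such an addition would be expensive because Ha-Hb was strong and nonpolar. It expected the new bonds to be only partly made at the saddle point. The amino group on C5 should polarise the chain and help somewhat. That help would lower the barrier, but it could not remove the cost of stretching Ha-Hb. From this the forecaster guessed a figure for the barrier, counted from the complex of the two partners. At the saddle point Ha-Hb should be stretched past its normal length and not yet broken. N6-Ha should be partly made. The forecaster judged that making and breaking would have come equally far, and that the transition state would be central.

I take these one at a time, geometry before energy. I begin with the bond that has to go. The partners start with Ha-Hb measuring 0.77 Å at the reactant end of the path, and the saddle point has Ha-Hb measuring 1.00 Å at the transition state. The forecast of 1.05 Å for Ha-Hb was 0.05 Å too long, which counts as a hit.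

Next I go to the nitrogen end of the ring. The optimised structure has N6-Ha measuring 1.33 Å. The forecast of 1.35 Å for N6-Ha was 0.02 Å too long, which counts as a hit. The finished bond has N6-Ha measuring 1.01 Å at the product end of the path.

I move to the carbon end. Here I find C3-Hb measuring 1.75 Å at the transition state, and the finished bond has C3-Hb measuring 1.11 Å at the product end of the path.

Lengths alone leave me short of a measure of progress, so I need bond orders. The bond orders are of Wiberg's kind, in the IAO basis and the charges are IAO charges, at B3LYP-D3(BJ)/def2-SVP. Around the hydrogens the saddle point has an Ha-Hb bond order of 0.46 at the transition state, an N6-Ha bond order of 0.45 and a C3-Hb bond order of 0.30. Along the chain the computed values are a C5-N6 bond order of 1.43, a C5-C1 bond order of 1.25 and a C3-C1 bond order of 1.47.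

How far has each bond come? Ha-Hb has made 53% of its change in bond order. N6-Ha has made 47% of its change in bond order. C3-Hb has made 32% of its change in bond order. On average the three forming and breaking bonds stand at 44% of their change in bond order. The blind forecast that the transition state would be central holds: this is a central transition state.

That leaves the energy, and I fix the convention now. Unless something else is named, an energy here is an electronic energy at ωB97M-V/def2-TZVP on geometries from B3LYP-D3(BJ)/def2-SVP in the gas phase, and a barrier is counted from the complex of the two partners. I look at the deformation of each partner and then at their contact. The electronic distortion energy of partner A at B3LYP-D3(BJ)/def2-SVP in the gas phase, 14.5 kcal/mol, is smaller than that of partner B, 19.5 kcal/mol. Their contact comes in with an electronic interaction energy of -5.9 kcal/mol between the two distorted partners at the transition state at B3LYP-D3(BJ)/def2-SVP in the gas phase.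

What does the whole step deliver? Between its two ends the calculation has a -23.6 kcal/mol reaction energy in electronic energy between the minima at the two ends of the path at ωB97M-V/def2-TZVP//B3LYP-D3(BJ)/def2-SVP in the gas phase.

And how high is the barrier itself? Keeping the structures of the saddle point and of the minima on both sides as B3LYP-D3(BJ)/def2-SVP gave them, the barrier in electronic energy above the complex of the two partners in the gas phase is 28.6 kcal/mol at B3LYP-D3(BJ)/def2-SVP, 34.3 kcal/mol at M06-2X/def2-TZVP and 33.8 kcal/mol at ωB97M-V/def2-TZVP. The blind forecast of 38.0 kcal/mol for the barrier in electronic energy above the complex of the two partners at ωB97M-V/def2-TZVP//B3LYP-D3(BJ)/def2-SVP in the gas phase was 4.2 kcal/mol too high.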